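`Fc1ccc([N:9]=[N+:7]=[N-:1])cc1.COC[CH:2]=[CH2:6]`

Two new bonds, N9-C2 and N1-C6, have to be made in the reaction `Fc1ccc([N:9]=[N+:7]=[N-:1])cc1.COC[CH:2]=[CH2:6]>>COC[C@@H:2]1[N:9](c2ccc(F)cc2)[N:7]=[N:1][CH2:6]1`. As drawn, from left to right, this step is a 1,3-dipolar cycloaddition of an azide to an alkene. The left side holds two molecules. One is an aryl azide: a benzene ring with fluorine para to the azide group, whose nitrogen chain runs N9, N7, N1, with N9 joined to the ring, a formal positive charge on N7 and a formal negative charge on N1. The other is allyl methyl ether, in which a terminal double bond joins C2 to C6. C2 carries one hydrogen and the methoxymethyl group, whose oxygen stands one carbon away from C2, and C6 is a methylene end with two hydrogens. The right side holds one molecule, a triazoline without formal charges. Its ring has five atoms: N9, N7, N1, C6, C2. The nitrogen bearing the aryl group is bonded to the carbon bearing the methoxymethyl group, and the terminal nitrogen of the azide, N1, to the methylene end. No bond breaks outright as drawn. N9-N7 drops to a single bond, and C2-C6 drops to a single bond. The one double bond of the ring lies between N7 and N1. N9 has three single bonds, to N7, to C2 and to the para-fluorophenyl group. C2 is a stereocentre as drawn, with hydrogen, the methoxymethyl group, N9 and C6 as its four different neighbours. Only the level of the energy changes: the geometries are those of B3LYP-D3(BJ)/def2-SVP; the comparison is of electronic energies in the gas phase; reaction energies are differences between the separate, relaxed molecules of the two sides. For this step the calculation gives a reaction energy of -29.3 kcal/mol at B3LYP-D3(BJ)/def2-SVP and of -22.1 kcal/mol at B3LYP-D3(BJ)/def2-TZVP: the reaction energy shifts by +7.2 kcal/mol. In this class, with 636 steps counted, the same change of level shifts the reaction energy by +6.8 kcal/mol in the median, by +6.1 kcal/mol to +8.1 kcal/mol in eight of ten; this step, one of those counted, lies inside that span. On a further step of the class, the estimate of the reaction energy at B3LYP-D3(BJ)/def2-TZVP is the value at B3LYP-D3(BJ)/def2-SVP plus 6.8 kcal/mol; the margin is 1.3 kcal/mol, as far as that span reaches from the median; such a margin covers the move from one level to the other and says nothing of the error left at the second. This step by the rule: -29.3 kcal/mol plus 6.8 kcal/mol comes to -22.5 kcal/mol; the calculation at B3LYP-D3(BJ)/def2-TZVP has -22.1 kcal/mol; 0.4 kcal/mol apart, inside the margin.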